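What do the drawn structures say before any energy is asked for? The reactant `[H]/N=[C:9]1/C[N:8](C)[CH:4]1[CH:5]=[C:6]=[O:7]` holds a four-membered ring made of C4, N8, a methylene carbon and C9. N8 bears a methyl group. C9 carries an exocyclic imine nitrogen with its hydrogen. On C4 hangs a ketene arm: C5 is double-bonded to C6, and C6 is double-bonded to O7.

The product `[H]/N=[C:9]1/C[N:8](C)[CH:4]=[CH:5][C:6]1=[O:7]` is a six-membered ring. To get there, C6-C9 forms and C9-C4 breaks, so C9 moves from C4 to C6 and the atoms C5 and C6 are taken into the ring. As drawn, C4-C5 rises to a double bond, while C6-C5 drops to a single bond. O7 ends as the oxygen of a ketone beside the imine carbon. At the saddle point four of the six labelled atoms form a ring, and a bond that changes only in its computed order lies outside it.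

The saddle point and the minima on both sides of it were optimised at B3LYP-D3(BJ)/def2-SVP in the gas phase. Every other level is a single point on those structures. Two things remain open. How high is the barrier at the level of the optimisation? What does each of the other levels make of the same step?

A convention is needed before any energy is named: unless something else is named, an energy here is an electronic energy at B3LYP-D3(BJ)/def2-SVP in the gas phase, and a barrier is counted from the minimum at the reactant end of the path.

For the migration of C9, the calculation finds a 44.5 kcal/mol barrier in electronic energy above the minimum at the reactant end of the path at B3LYP-D3(BJ)/def2-SVP in the gas phase. With the next level in turn, the step has a 45.9 kcal/mol barrier in electronic energy above the minimum at the reactant end of the path at B3LYP/def2-SVP//B3LYP-D3(BJ)/def2-SVP in the gas phase. The third level yields a 49.9 kcal/mol barrier in electronic energy above the minimum at the reactant end of the path at ωB97M-V/def2-TZVP//B3LYP-D3(BJ)/def2-SVP in the gas phase.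

What is released between the two minima? The optimisation's own level gives a reaction energy of -41.9 kcal/mol in electronic energy between the minima at the two ends of the path at B3LYP-D3(BJ)/def2-SVP in the gas phase. The second level assigns a reaction energy of -41.0 kcal/mol in electronic energy between the minima at the two ends of the path at B3LYP/def2-SVP//B3LYP-D3(BJ)/def2-SVP in the gas phase. From the third level comes a reaction energy of -35.7 kcal/mol in electronic energy between the minima at the two ends of the path at ωB97M-V/def2-TZVP//B3LYP-D3(BJ)/def2-SVP in the gas phase.

How do the barriers stand against that of the optimisation's own level? For the second level, going from B3LYP-D3(BJ)/def2-SVP to B3LYP/def2-SVP//B3LYP-D3(BJ)/def2-SVP, in electronic energy in the gas phase, raises the barrier, counted from the minimum at the reactant end of the path, by 1.4 kcal/mol. For the third level, going from B3LYP-D3(BJ)/def2-SVP to ωB97M-V/def2-TZVP//B3LYP-D3(BJ)/def2-SVP, in electronic energy in the gas phase, raises the barrier, counted from the minimum at the reactant end of the path, by 5.4 kcal/mol.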